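What does the step `[CH:3]#[N+:8][NH-:7].CN(C)[C:1]#[N:2]>>CN(C)[c:1]1[nH:7][n:8][cH:3][n:2]1` do at its atoms, and what barrier does the calculation give for it? Two bonds have to be made, C3-N2 and N7-C1, and none has to be broken outright: C3-N8 and N2-C1 are triple as drawn, and each goes over to a double bond of the new ring. The step drawn here, read from left to right, is a 1,3-dipolar cycloaddition of a nitrile imine to a nitrile. The nitrile imine `[CH:3]#[N+:8][NH-:7]` is a chain of three atoms: C3 carries one hydrogen, N8 the formal positive charge, and N7 one hydrogen and the formal negative charge. The nitrile `CN(C)[C:1]#[N:2]` has the dimethylamino group on C1, while N2 is bare. The product `CN(C)[c:1]1[nH:7][n:8][cH:3][n:2]1` is a neutral triazole, a ring of five atoms, with the dimethylamino group on C1 and one hydrogen each on N7 and C3.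

Both barriers are electronic energies in the gas phase, counted from the separated molecules, on geometries from B3LYP-D3(BJ)/def2-SVP. At B3LYP/def2-SVP this step's barrier is 8.2 kcal/mol, at B3LYP-D3(BJ)/def2-SVP 3.5 kcal/mol: a move by -4.7 kcal/mol. The 39 steps of its class computed alike show -5.7 kcal/mol in the median for that change, eight of ten between -6.8 kcal/mol and -4.6 kcal/mol: this step lies inside that span. The barrier at B3LYP-D3(BJ)/def2-SVP of a next step computed alike is estimated by its barrier at B3LYP/def2-SVP with the class's median added, give or take 1.1 kcal/mol: in the class itself that held for eight of ten or more of the steps. With nothing added this step's barriers at B3LYP/def2-SVP and at B3LYP-D3(BJ)/def2-SVP lie 4.7 kcal/mol apart; once the median is added the distance is 1.0 kcal/mol (the sum: 2.5 kcal/mol): within the allowance. This step is itself among the 39 steps counted.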